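`C[Si](C)(C)O[C:5](=[CH2:7])[CH2:1][O:6][C:2](C)=[S:3]`

You have two bonds to watch in this step, S3-C7, which forms, and O6-C1, which breaks: `C[Si](C)(C)O[C:5](=[CH2:7])[CH2:1][O:6][C:2](C)=[S:3]>>C[Si](C)(C)O[C:5]([CH2:7][S:3][C:2](C)=[O:6])=[CH2:1]`. The step drawn here, read from left to right, is a concerted [3,3] rearrangement of an O-allylic thiono compound to the S-allylic thiolo compound. Let us read the left side atom by atom. C5 carries the trimethylsilyloxy group, is double-bonded to C7 and singly bonded to C1. C1 is a methylene carbon, and it is joined to O6. O6 is joined to C2, and C2 carries a methyl group and a double bond to S3.

So what do you find on the right? S3 is bonded to C7, O6 has a double bond to C2, and C5 has its double bond to C1. The trimethylsilyloxy group stays on C5, and the methyl group stays on C2. Take the atoms one at a time. S3 has C2 as its one neighbour on the left; on the right it has C2 and C7. O6 has two neighbours on the left, C1 and C2; on the right it has C2 alone.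

Walk from S3 through C2, O6, C1 and C5 to C7, and you have counted six atoms. In the calculation, the reacting atoms at the transition state form a ring of six atoms, a chair. Around that ring the drawing shows the rest of the change: C2-O6 rises to a double bond, S3-C2 drops to a single bond, C1-C5 rises to a double bond and C5-C7 drops to a single bond.

To walk the path, you need two conventions: energies are given in electronic energy at B3LYP-D3(BJ)/def2-SVP in the gas phase, unless something else is named, and a barrier is counted from the minimum at the reactant end of the path, and charges are IAO charges and bond orders are Wiberg bond orders in the IAO basis.

Where does the transition state lie? The transition state is reached at 33% of the stretch of the path in which the bonds change. Now put your finger on S3-C7 and O6-C1: 33% into the stretch of the path in which the bonds change, the electronic energy at B3LYP-D3(BJ)/def2-SVP in the gas phase stands at 29.2 kcal/mol above the minimum at the reactant end of the path; S3-C7 is 2.64 Å long (bond order 0.27), O6-C1 is 1.92 Å long (0.42).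

How high is the step? The calculation gives a barrier above the minimum at the reactant end of the path, in electronic energy at B3LYP-D3(BJ)/def2-SVP in the gas phase that comes to 29.2 kcal/mol. Beside it stands a barrier above the minimum at the reactant end of the path, in electronic energy at ωB97M-V/def2-TZVP//B3LYP-D3(BJ)/def2-SVP in the gas phase that comes to 35.3 kcal/mol.

How far have the two bonds come at the transition state? The two forming and breaking bonds have made 41% of their change in bond order at the transition state, on average: by that measure (under 40% early, over 60% late) it is central; where it lies on the way, in per cent of the stretch, is another measure. Which of them has come further there? O6-C1 is further along than S3-C7 at the transition state. And do they change together or one after the other? Along the path O6-C1 changes before S3-C7. Along the path the bonds change in one stage. Where does each bond reach the midpoint of its change? O6-C1 has made half of its change by 31% of the stretch of the path in which the bonds change, and S3-C7 has made half of its change by 51% of that stretch.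

Now look again at S3-C7 and O6-C1: 97% into the stretch of the path in which the bonds change, the electronic energy at B3LYP-D3(BJ)/def2-SVP in the gas phase stands at 5.6 kcal/mol above the minimum at the reactant end of the path; S3-C7 is 1.98 Å long (bond order 0.89), O6-C1 is 2.57 Å long (0.03). The point at 97% of that stretch is not the path's end: its energy stands 18.7 kcal/mol above the minimum at the product end of the path. For the whole step you have a reaction energy of -13.1 kcal/mol between the minima at the two ends of the path, in electronic energy at B3LYP-D3(BJ)/def2-SVP in the gas phase.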